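Student: What happens, atom by atom, along the path of `C[N:8]([SiH3:5])[C:4](c1ccco1)=[O:7]>>C/[N:8]=[C:4](\c1ccco1)[O:7][SiH3:5]`?

Tutor: Let us take it slowly and begin with the drawing. On the left side, N8 is bonded to three groups: a methyl group, the silyl group around Si5, and C4. C4 in turn carries a furan ring and a double bond to O7, and O7 has no other partner. Si5 bears three hydrogen atoms on both sides of the arrow. On the right side, Si5 is bonded to O7, and N8 keeps its methyl group. The furan ring stays on C4. N8 and O7 are both bonded to C4, so Si5 passes between two atoms that share one neighbour. The step drawn here, read from left to right, is a 1,3-shift of a silyl group from nitrogen to oxygen. Read bond by bond, Si5-O7 forms and Si5-N8 breaks. In the same step, N8-C4 rises to a double bond and C4-O7 drops to a single bond. The four atoms Si5, N8, C4 and O7 are therefore the ones to keep an eye on, and the methyl group and the furan ring are drawn alike on both sides.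

Two conventions come in here, for the numbers ahead. Throughout, energies are given in electronic energy at B3LYP-D3(BJ)/def2-SVP in the gas phase, unless something else is named, and a barrier is counted from the minimum at the reactant end of the path. Likewise, by bond order is meant the Wiberg bond order in the IAO basis, by charge the IAO charge.

Now take Si5 and the two bonds it has to O7 and N8, Si5-O7 and Si5-N8. For this pair, at 25% of the stretch of the path in which the bonds change the electronic energy at B3LYP-D3(BJ)/def2-SVP in the gas phase is 7.0 kcal/mol above the minimum at the reactant end of the path, with Si5-O7 at 2.10 Å (bond order 0.26), Si5-N8 at 1.89 Å (0.67).

Where does the transition state of this shift of Si5 lie? The transition state lies at 47% of the stretch of the path in which the bonds change. How far have the changes around Si5 and C4 come there? Judged by how far the bond changes have come at the transition state, 53% on average (under 40% early, over 60% late), the transition state is central; the per cent of the stretch says where it lies on the way, which is another measure. How high is the barrier for this shift of Si5? The calculation gives a 12.4 kcal/mol barrier in electronic energy above the minimum at the reactant end of the path at B3LYP-D3(BJ)/def2-SVP in the gas phase. Right beside it stands a 10.2 kcal/mol barrier in electronic energy above the minimum at the reactant end of the path at ωB97M-V/def2-TZVP//B3LYP-D3(BJ)/def2-SVP in the gas phase. The path runs in one stage.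

Now look again at Si5 and its bonds to O7 and N8: at 97% of the stretch of the path in which the bonds change the electronic energy at B3LYP-D3(BJ)/def2-SVP in the gas phase is 5.9 kcal/mol above the minimum at the reactant end of the path, with Si5-O7 at 1.74 Å (bond order 0.70), Si5-N8 at 2.53 Å (0.14). The whole step comes out at a 5.0 kcal/mol reaction energy in electronic energy between the minima at the two ends of the path at B3LYP-D3(BJ)/def2-SVP in the gas phase.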